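At the reactant end of the path the molecule is `CO[C:2]1=[CH:8][C@@H:4](C)[C:3](=O)[O:5][CH2:9]1`, with every bond standing as drawn. It is a six-membered ring of five carbons and one oxygen. Reading around the ring, C2 carries the methoxy group and is double-bonded to C8; C8 is joined to C4, which bears a methyl group and a hydrogen; C4 is joined to the carbonyl carbon C3; C3 is joined to the ring oxygen O5; O5 is joined to the methylene carbon C9; and C9 is bonded to C2.

The step as drawn is `CO[C:2]1=[CH:8][C@@H:4](C)[C:3](=O)[O:5][CH2:9]1>>CO[C:2](/[CH:8]=[CH:4]/C)=[CH2:9].O=[C:3]=[O:5]`. The step drawn here, read from left to right, is a retro-hetero-Diels-Alder loss of carbon dioxide from a 3,6-dihydro-2-pyranone to a diene.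

Setting the two sides against each other shows what must change. C4-C3 breaks and C9-O5 breaks. O5-C3 rises to a double bond, and with the carbonyl oxygen these atoms make up `O=C=O`. In the open chain `[CH2:9]=[C:2](/[CH:8]=[CH:4]/C)OC`, C2 keeps its methoxy group, C2-C9 rises to a double bond, C8-C2 drops to a single bond, and C4-C8 rises to a double bond. That new double bond is drawn trans, and the methyl group stays on C4. Every one of the six bonds of the ring changes in this step: two break and four change order. The two that break are separated on one side of the ring by a single bond, the one between the carbonyl carbon and the ring oxygen, and on the other side by the three bonds of the carbon framework.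

Three questions are open. Where along the path does the transition state lie? How high is the barrier? And do the two breaking bonds, C4-C3 and C9-O5, change together or one after the other?

For the energies that come, barriers are counted from the minimum at the reactant end of the path; unless something else is named they are given in electronic energy, in the gas phase, at B3LYP-D3(BJ)/def2-SVP. For the bonds, bond orders are Wiberg bond orders in the IAO basis.

Take the position of the saddle point. The transition state lies at 48% of the stretch of the path in which the bonds change. Judged by how far the bond changes have come, the transition state is central.

The ring at that place deserves a close look, above all the two ring bonds that break, C4-C3 and C9-O5. 48% into the stretch of the path in which the bonds change, the electronic energy at B3LYP-D3(BJ)/def2-SVP in the gas phase stands at 38.4 kcal/mol above the minimum at the reactant end of the path; C4-C3 is 1.77 Å long (bond order 0.62), C9-O5 is 2.13 Å long (0.32).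

How high, then, is the step? The calculation gives a 38.4 kcal/mol barrier in electronic energy above the minimum at the reactant end of the path at B3LYP-D3(BJ)/def2-SVP in the gas phase. Beside it stands a 44.7 kcal/mol barrier in electronic energy above the minimum at the reactant end of the path at ωB97M-V/def2-TZVP//B3LYP-D3(BJ)/def2-SVP in the gas phase.

Now the sequence of the two breaking bonds. Along the path C4-C3 lags behind C9-O5. C9-O5 is half changed at 39% of the stretch of the path in which the bonds change, and C4-C3 is half changed at 57% of that stretch.

Beyond the transition state the same two ring bonds remain the thing to watch, along with the height of the profile. 97% into the stretch of the path in which the bonds change, the electronic energy at B3LYP-D3(BJ)/def2-SVP in the gas phase stands at 12.4 kcal/mol above the minimum at the reactant end of the path; C4-C3 is 2.34 Å long (bond order 0.09), C9-O5 is 2.47 Å long (0.02). The point at 97% of that stretch is not the path's end: its energy stands 20.8 kcal/mol above the minimum at the product end of the path. The step comes out with a reaction energy of -8.4 kcal/mol in electronic energy between the minima at the two ends of the path at B3LYP-D3(BJ)/def2-SVP in the gas phase.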